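At the reactant end of the path, before any bond has started to change, what is there? Two separate molecules, whose labelled atoms can be traced from left to right through the whole step: `CC(=O)[N-:3]/[N+:7](C)=[N:1]/C.C/[CH:2]=[CH:5]/OC(F)(F)F>>CC(=O)[N:3]1[N:7](C)[N:1](C)[C@@H:5](OC(F)(F)F)[C@@H:2]1C`.

As drawn, from left to right, this step is a 1,3-dipolar cycloaddition of an azimine to an alkene.

What does the nitrogen chain carry? Its three nitrogens run in the order N3, N7, N1. N3 stands at one end with the formal negative charge, and it bears an acetyl group, joined through the carbonyl carbon. N7 stands in the middle with the formal positive charge, and it bears a methyl group. N1 stands at the other end and bears a methyl group of its own. N3 and N7 are joined by a single bond, N7 and N1 by a double bond.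

What does the alkene carry? C2 and C5 are joined by a double bond, and each has one hydrogen. C2 bears a methyl group. C5 bears a trifluoromethoxy group, joined through its oxygen. As drawn, the methyl group and that oxygen stand on opposite sides of the double bond.

Which atoms meet? The two ends of the nitrogen chain meet the two alkene carbons: N1-C5 forms and N3-C2 forms. The carbon with the trifluoromethoxy group thus takes the nitrogen with the methyl group, and the carbon with the methyl group takes the nitrogen with the acetyl group. In the same step N1-N7 drops to a single bond and C5-C2 drops to a single bond.

What stands at the product end? One ring of five atoms, running N3, N7, N1, C5, C2 and back to N3, with single bonds all the way round. Every group stays on its atom: the acetyl group on N3, methyl groups on N7, N1 and C2, the trifluoromethoxy group on C5. Neither N3 nor N7 carries a formal charge in the product.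

What lies between these two ends? One saddle point, with the ring of the reacting atoms in the endo shape. Endo and exo go by the alkene's methyl group here, and not by its ether group. How far along the path does it lie, and where does it stand among the steps of its class?

Counted from the complex of the two partners, the energies are electronic, at B3LYP-D3(BJ)/def2-SVP in the gas phase; how far a bond has come is measured by the share made of its change in Wiberg bond order from end to end of the path. The step has a barrier of 16.8 kcal/mol and a reaction energy of -30.9 kcal/mol. At the saddle point N1-C5 measures 2.05 Å (bond order 0.41) and N3-C2 measures 2.12 Å (bond order 0.36).

On the mean the two forming bonds have come 38% of their way at the saddle point; the 45 steps of its class computed alike show a median of 39%, eight of ten between 35% and 41%: this step lies inside that span. These steps split at their median reaction energy, -26.9 kcal/mol: the more downhill half has its saddle points at a median of 38%, the other half at 40%: in this class the bonds have come less far at the saddle points of the more downhill steps; this step is of the more downhill half. The 87 classes computed alike, cut in three by their median reaction energies: in the most downhill third (-107.9 kcal/mol to -31.5 kcal/mol) the classes' saddle points lie at a median of 27%, in the middle third at 39%, in the third at the uphill end (-9.5 kcal/mol to +39.7 kcal/mol) at 51%; this step's class, at -26.9 kcal/mol, is of the middle third; for related steps textbooks know this direction, the more downhill the earlier the saddle point, as the Hammond postulate. Eight of ten or more of the steps of this step's class keep within 4 points of its median; allow for as much on a next step of the class; less far the more downhill that next step is.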